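Start with the alkene, `C[C:8](c1cc(F)cc(F)c1)=[CH2:3]`. C8 carries a methyl group and a phenyl ring with two fluorines on it, while C3 is a plain methylene end with nothing on it but hydrogens. The reagent is `C[C:7](=[O:9])[O:10][OH:6]`: C7 carries a methyl group and the carbonyl oxygen O9 and is joined to O10, O10 is bonded to O6, and O6 holds H6. As a whole, the step is drawn like this: `C[C:8](c1cc(F)cc(F)c1)=[CH2:3].C[C:7](=[O:9])[O:10][OH:6]>>C[C@:8]1(c2cc(F)cc(F)c2)[CH2:3][O:6]1.C[C:7]([OH:9])=[O:10]`.

The step drawn here, read from left to right, is an epoxidation of an alkene by a peracid (the Prilezhaev reaction).

Reading across the arrow, C3-O6 forms and C8-O6 forms, and in the drawn product C3, C8 and O6 make a three-membered ring. C3-C8 drops to a single bond. O6-O10 breaks, O6-H6 breaks and H6-O9 forms. O10-C7 rises to a double bond and C7-O9 drops to a single bond, which leaves the acid `CC(=O)O`.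

The saddle point and the minima on both sides were optimised at B3LYP-D3(BJ)/def2-SVP, and every other level here is a single point on that set of structures. When I plan a reaction I want a figure for its cost, and that figure always belongs to some level. So how high is the barrier at the level of the geometry, what do the other levels give, and how far does each stand from the reference?

Read every energy as electronic energy at B3LYP-D3(BJ)/def2-SVP in the gas phase unless the sentence names something else, and every barrier as measured from the separated molecules. At the level of the geometry, the calculation gives an 11.3 kcal/mol barrier above the separated molecules, in electronic energy at B3LYP-D3(BJ)/def2-SVP in the gas phase. The next single point comes to a 16.1 kcal/mol barrier above the separated molecules, in electronic energy at B3LYP/def2-SVP//B3LYP-D3(BJ)/def2-SVP in the gas phase. Another method puts on the same structures a 15.3 kcal/mol barrier above the separated molecules, in electronic energy at PBE0-D3(BJ)/def2-SVP//B3LYP-D3(BJ)/def2-SVP in the gas phase. Then comes a 22.2 kcal/mol barrier above the separated molecules, in electronic energy at ωB97X-D/def2-SVP//B3LYP-D3(BJ)/def2-SVP in the gas phase. The remaining pair shares one method and uses two basis sets. One of them yields a 25.1 kcal/mol barrier above the separated molecules, in electronic energy at M06-2X/6-31G(d)//B3LYP-D3(BJ)/def2-SVP in the gas phase. The other yields a 27.5 kcal/mol barrier above the separated molecules, in electronic energy at M06-2X/def2-TZVP//B3LYP-D3(BJ)/def2-SVP in the gas phase.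

Now the energy of the whole step, level by level in the same order. The reference level has a reaction energy of -48.4 kcal/mol between the separate, relaxed molecules of the two sides, in electronic energy at B3LYP-D3(BJ)/def2-SVP in the gas phase. Next stands a reaction energy of -48.5 kcal/mol between the separate, relaxed molecules of the two sides, in electronic energy at B3LYP/def2-SVP//B3LYP-D3(BJ)/def2-SVP in the gas phase. Then comes a reaction energy of -53.8 kcal/mol between the separate, relaxed molecules of the two sides, in electronic energy at PBE0-D3(BJ)/def2-SVP//B3LYP-D3(BJ)/def2-SVP in the gas phase. The calculation continues with a reaction energy of -54.6 kcal/mol between the separate, relaxed molecules of the two sides, in electronic energy at ωB97X-D/def2-SVP//B3LYP-D3(BJ)/def2-SVP in the gas phase. The pair closes the series with a reaction energy of -54.5 kcal/mol between the separate, relaxed molecules of the two sides, in electronic energy at M06-2X/6-31G(d)//B3LYP-D3(BJ)/def2-SVP in the gas phase. Beside it stands a reaction energy of -53.5 kcal/mol between the separate, relaxed molecules of the two sides, in electronic energy at M06-2X/def2-TZVP//B3LYP-D3(BJ)/def2-SVP in the gas phase.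

Back to the barrier, since that is the number a chemist plans around. How far does each level stand from the reference? Taking them in the same order, with B3LYP-D3(BJ)/def2-SVP as the reference, B3LYP/def2-SVP//B3LYP-D3(BJ)/def2-SVP gives a barrier, counted from the separated molecules, that is 4.8 kcal/mol higher, in electronic energy in the gas phase. Next in line, with B3LYP-D3(BJ)/def2-SVP as the reference, PBE0-D3(BJ)/def2-SVP//B3LYP-D3(BJ)/def2-SVP gives a barrier, counted from the separated molecules, that is 4.0 kcal/mol higher, in electronic energy in the gas phase. Then with B3LYP-D3(BJ)/def2-SVP as the reference, ωB97X-D/def2-SVP//B3LYP-D3(BJ)/def2-SVP gives a barrier, counted from the separated molecules, that is 10.9 kcal/mol higher, in electronic energy in the gas phase. For the pair sharing a method, with B3LYP-D3(BJ)/def2-SVP as the reference, M06-2X/6-31G(d)//B3LYP-D3(BJ)/def2-SVP gives a barrier, counted from the separated molecules, that is 13.8 kcal/mol higher, in electronic energy in the gas phase. Closing the series, with B3LYP-D3(BJ)/def2-SVP as the reference, M06-2X/def2-TZVP//B3LYP-D3(BJ)/def2-SVP gives a barrier, counted from the separated molecules, that is 16.2 kcal/mol higher, in electronic energy in the gas phase. Outside that comparison, ωB97M-V/def2-TZVP, which benchmarks usually find more accurate, gives this step a barrier of 24.0 kcal/mol on the same geometries. ωB97M-V/def2-TZVP also gives this step a reaction energy of -50.6 kcal/mol, though there it is not clearly the better level.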